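Let us put the step on the board: `n1c(N2CCCC2)c2n[c:3]([Cl:5])c(N3CCCC3)nc2nc1N1CCNCC1.[NH:1]1CCCC1>>[Cl-:5].C1N(c2[c:3]([NH+:1]3CCCC3)nc3c(nc(nc3n2)N2CCNCC2)N2CCCC2)CCC1`.

Two bonds change here: C3-N1 forms and Cl5-C3 breaks. What happens here is an attack of a neutral amine on a heteroaryl carbon that carries chlorine. Reading the left side, we see that the substrate has two fused six-membered rings, and each of these rings holds two nitrogen atoms. Those rings carry two pyrrolidine rings and one piperazine ring, each joined through a nitrogen. C3 is bonded to Cl5, to a ring nitrogen and to a ring carbon that bears one of the pyrrolidine rings. The pyrrolidine partner brings N1, which carries a hydrogen. On the right, N1 keeps that hydrogen, is bonded to C3 and carries a positive charge, and Cl5 stands alone as chloride.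

How high is the saddle point between these two sides? One saddle point can carry several numbers, so which kind of energy do we quote, and from which zero do we count?

We fix the convention: the measure is gas-phase electronic energy, from the isolated molecules, if nothing else is said. Both energies and geometries were taken from the neural network potential OrbMol v2. For this saddle point the calculation finds a barrier that comes to 22.1 kcal/mol in electronic energy above the separate molecules. A single starting conformer stands behind the barrier.

The same saddle point also carries a barrier that comes to 36.6 kcal/mol in free energy (low modes after Grimme, at 298 K and 1 atm) above the separate molecules. In that treatment each vibration's entropy lies between that of a harmonic oscillator and that of a free rotor, the softer vibrations coming closer to the rotor, while zero-point energy and enthalpy stay harmonic. Free energy instead of electronic energy lifts the barrier counted from the isolated molecules by 14.5 kcal/mol.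

Where does the count begin? Two partners give us two zeros, and up to now we have used the one with the molecules apart. The other zero is the pair of partners held together. Back in electronic energy, we note a barrier that comes to 29.5 kcal/mol in electronic energy above the two partners' complex. From the two partners' complex the electronic barrier is 7.4 kcal/mol higher than from the separated molecules. The free-energy companion is a barrier that comes to 32.2 kcal/mol in free energy above the two partners' complex.

What lies on the product side? This step has a -11.8 kcal/mol reaction energy in electronic energy from the first minimum to the last, the products staying together as an ion pair (from the complex, not from the separated molecules). The potential was fitted to ωB97M-V/def2-TZVPD. To match DFT on steps of this kind, the energy of the saddle point was lowered by three tenths of a kcal/mol.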